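`N[C@@H:8]1[C:2](=O)[C:6](O)=[C:1]1O`

A ring of four carbon atoms, C8, C2, C6 and C1 in that order, forms the core of the reactant in `N[C@@H:8]1[C:2](=O)[C:6](O)=[C:1]1O>>N/[CH:8]=[C:1](\O)[C:6](O)=[C:2]=O`. A carbon-carbon bond breaks, two carbon-carbon single bonds become double bonds and a carbon-carbon double bond becomes a single bond: this step and the other members of its class, steps that start from one molecule, taken from a public data set and computed anew, share this pattern of bonds. The class takes in which changing bonds share an atom and leaves out all else in a structure; in size the members go up to 10 non-hydrogen atoms. The reactant `N[C@@H:8]1[C:2](=O)[C:6](O)=[C:1]1O` is a cyclobutenone. C2 is the carbonyl carbon, joined by a double bond to its oxygen and by single bonds to C8 and C6. C8 is the one saturated ring atom and a stereocentre: it bears the amino group and a hydrogen, and it links C2 to C1. C6 and C1 share the ring's carbon-carbon double bond, and each bears a hydroxyl group. The bond that breaks, C8-C2, joins the saturated ring atom to the carbonyl carbon, and its loss opens the ring. C8-C1 rises to a double bond, C6-C1 drops to a single bond and C6-C2 rises to a double bond. The product `N/[CH:8]=[C:1](\O)[C:6](O)=[C:2]=O` is an open-chain ketene. Its C2 now bears two double bonds, one to C6 and one to oxygen. Its C8, still carrying the amino group and a hydrogen, is no longer a stereocentre, and across the new double bond to C1 the amino group stands cis to the hydroxyl group on C1. One level throughout, B3LYP-D3(BJ)/def2-SVP, geometries and harmonic frequencies included; 298.15 K, an ideal gas at 1 atm; in this class one molecule passes through the saddle point; each barrier is taken from the minimum at the reactant end of the path. The Gibbs free energy of activation is the electronic barrier plus the changes in zero-point energy and thermal enthalpy, plus the entropy term, which is minus the temperature times the change in entropy. In free energy the barrier of this step reads 21.3 kcal/mol, in electronic energy 23.0 kcal/mol: they differ by the correction, -1.7 kcal/mol. -0.1 kcal/mol is the entropy term by itself: translation and nearly all rotation of the single molecule carry through to the saddle point unchanged. 35 of this class's steps give a median correction of -1.6 kcal/mol; their middle four fifths span -2.6 kcal/mol to -1.0 kcal/mol; the step told here lies inside that range. Taking 1.6 kcal/mol off the electronic barrier of each of these steps gave the one in free energy to within 1.0 kcal/mol in at least four cases in five: the margin to keep. Tried on this step: 23.0 kcal/mol with 1.6 kcal/mol taken off comes to 21.4 kcal/mol; the calculation gives 21.3 kcal/mol: 0.1 kcal/mol off, inside the margin.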